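`CC(=O)O/[CH:5]=[CH:4]/[CH:3]=[CH2:8].C[C:6]#[C:7]C#N>>CC(=O)O[C@@H:5]1[CH:4]=[CH:3][CH2:8][C:7](C#N)=[C:6]1C`

`c1csc(/[CH:5]=[CH:4]/[CH:3]=[CH2:8])c1.C[C:6]#[C:7]C#N>>C[C:6]1=[C:7](C#N)[CH2:8][CH:3]=[CH:4][C@@H:5]1c1cccs1`

The pair shown is made of two reactions of a single class: each time, from left to right as drawn, a Diels-Alder reaction with an alkyne as the dienophile.

One group separates the two drawings: the acetoxy member has an acetoxy group on C5, bonded through its oxygen, and the 2-thienyl member has a 2-thienyl ring there, bonded through a ring carbon. On the left-hand side of each reaction stand two molecules. One is the substituted diene, with double bonds C8-C3 and C4-C5 and a methylene end at C8. The other is the alkyne, the same in both reactions, with the triple bond C7-C6, a cyano group on C7 and a methyl group on C6. On the right-hand side stands one molecule, with a six-membered carbon ring made of C5, C4, C3, C8, C7 and C6. Two bonds form in both reactions: C8-C7 and C5-C6. C3-C4 rises to a double bond. C8-C3 drops to a single bond, and so does C4-C5. C7-C6 is triple on the left-hand side and double on the right-hand side. The changed group sits directly on C5, an atom whose bonds change: on the left-hand side at one end of the diene, on the right-hand side on a ring carbon, drawn as a stereocentre, between C4 and C6.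

For both members the reaction energy is taken between the separate, relaxed molecules of the two sides, right-hand side less left-hand side; reactants and products keep the structures optimised at B3LYP-D3(BJ)/def2-SVP, at whichever level their energy is computed; what is compared throughout is the electronic reaction energy in the gas phase; two reaction energies within 1.0 kcal/mol of each other are too close to call; otherwise the more negative one is named as the lower.

The acetoxy member has a reaction energy of -60.5 kcal/mol at B3LYP-D3(BJ)/def2-SVP, the 2-thienyl member one of -56.1 kcal/mol: a difference of 4.4 kcal/mol, and the acetoxy member lies lower.

At B3LYP-D3(BJ)/def2-TZVP, -54.6 kcal/mol is computed as the reaction energy of the acetoxy member, -49.8 kcal/mol as that of the 2-thienyl member; the acetoxy member's reaction energy is the lower of the two, by 4.8 kcal/mol.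

The difference, the 2-thienyl member's reaction energy less the acetoxy member's, is itself a reaction energy: that of a formal exchange, the 2-thienyl member's reaction run forwards and the acetoxy member's run backwards.

The acetoxy member's reaction energy shifts by +5.9 kcal/mol between B3LYP-D3(BJ)/def2-SVP and B3LYP-D3(BJ)/def2-TZVP; the 2-thienyl member's shifts by +6.3 kcal/mol; that takes the difference from +4.4 kcal/mol to +4.8 kcal/mol: a change of 0.4 kcal/mol.

Within the class (112 counted pairs from 157 reactions), the median shift of a reaction energy is 5.9 kcal/mol in size, the median change of a difference 0.3 kcal/mol; eight in ten differences change by 0.6 kcal/mol or less; ranking is possible at B3LYP-D3(BJ)/def2-SVP for 92 pairs: at B3LYP-D3(BJ)/def2-TZVP the ranking comes out the same in 88, opposite in none, too close to call in 4; the pairs counted for the class include this pair.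

On a further pair from this class, the difference at B3LYP-D3(BJ)/def2-SVP is kept as the estimate at B3LYP-D3(BJ)/def2-TZVP, with 0.6 kcal/mol either way covering eight cases out of ten; of the 92 ranked pairs the ranking survives in 88; one reaction energy alone shifts by 5.9 kcal/mol in the median, at least double the 0.3 kcal/mol of a difference; what is measured is the change of level, not the error of either level.

The rule, applied to this pair, misses by 0.4 kcal/mol, within the 0.6 kcal/mol allowed; the ranking is the same both times: the acetoxy member lies lower at B3LYP-D3(BJ)/def2-SVP and at B3LYP-D3(BJ)/def2-TZVP.

How often such an estimate holds was counted on some computed cases of the class; for further cases it may hold less often.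

On the same geometries the more reliable ωB97M-V/def2-TZVP gives reaction energies of -63.1 kcal/mol for the acetoxy member and -60.1 kcal/mol for the 2-thienyl member.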